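`C1CC1[C:6]#[N+:3][O-:8].C1CC1[C:7]#[CH:9]`

A ring of five atoms, C6, N3, O8, C9 and C7, carries the bond changes at the saddle point of the step `C1CC1[C:6]#[N+:3][O-:8].C1CC1[C:7]#[CH:9]>>C1CC1[c:6]1[n:3][o:8][cH:9][c:7]1C1CC1`. As drawn, from left to right, this step is a 1,3-dipolar cycloaddition of a nitrile oxide to an alkyne. The nitrile oxide carries a cyclopropyl ring on C6, and C6 is triple-bonded to N3; N3 holds the formal positive charge and is singly bonded to O8, which holds the formal negative charge. The alkyne carries the second cyclopropyl ring on C7 and a hydrogen on C9, with C7 and C9 joined by a triple bond. Two bonds form, C6-C7 and O8-C9. The drawn product has a five-membered ring with its two cyclopropyl rings on the neighbouring atoms C6 and C7, while the hydrogen stays on C9. The saddle point and the minima on both sides were optimised at B3LYP-D3(BJ)/def2-SVP; each other level in this account is a single point on those geometries. Two questions stand open. How high is the barrier at each level? How far does that number differ from level to level?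

The level is B3LYP-D3(BJ)/def2-SVP in the gas phase, the energies are given in electronic energy and a barrier is counted from the separated molecules, unless something else is named. The separated molecules reach the saddle point over a barrier of 11.5 kcal/mol at B3LYP-D3(BJ)/def2-SVP in the gas phase, in electronic energy, above the separated molecules. The first single point on these structures gives a barrier of 15.4 kcal/mol at ωB97M-V/def2-TZVP//B3LYP-D3(BJ)/def2-SVP in the gas phase, in electronic energy, above the separated molecules. The second single point gives a barrier of 16.2 kcal/mol at ωB97X-D/6-311+G(d,p)//B3LYP-D3(BJ)/def2-SVP in the gas phase, in electronic energy, above the separated molecules.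

Now the reaction energies, for the whole step from the drawn reactants to the drawn product. The level of the geometry gives a -79.9 kcal/mol reaction energy at B3LYP-D3(BJ)/def2-SVP in the gas phase, in electronic energy, between the separate, relaxed molecules of the two sides. The first single point gives a -82.8 kcal/mol reaction energy at ωB97M-V/def2-TZVP//B3LYP-D3(BJ)/def2-SVP in the gas phase, in electronic energy, between the separate, relaxed molecules of the two sides. The second single point gives a -80.5 kcal/mol reaction energy at ωB97X-D/6-311+G(d,p)//B3LYP-D3(BJ)/def2-SVP in the gas phase, in electronic energy, between the separate, relaxed molecules of the two sides.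

There remains the shift in the barrier between each single point and the level of the geometry. Taking the first single point, set against B3LYP-D3(BJ)/def2-SVP, ωB97M-V/def2-TZVP//B3LYP-D3(BJ)/def2-SVP raises the barrier, counted from the separated molecules, by 3.9 kcal/mol; both barriers are in electronic energy in the gas phase. Taking the second, set against B3LYP-D3(BJ)/def2-SVP, ωB97X-D/6-311+G(d,p)//B3LYP-D3(BJ)/def2-SVP raises the barrier, counted from the separated molecules, by 4.7 kcal/mol; both barriers are in electronic energy in the gas phase.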